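`[CH2:1]=[CH:3][CH:6]=[CH2:9].C[N:8]=[O:2]>>C[N:8]1[CH2:1][CH:3]=[CH:6][CH2:9][O:2]1`

`c1csc(/[CH:1]=[CH:3]/[CH:6]=[CH2:9])c1.C[N:8]=[O:2]>>C[N:8]1[C@@H:1](c2cccs2)[CH:3]=[CH:6][CH2:9][O:2]1`

Read from left to right, both reactions drawn here are of one class: each is a hetero-Diels-Alder reaction of a diene with a heterodienophile.

Same in both: the partner is nitrosomethane, with a methyl group on N8 and a double bond N8-O2. The diene core is the four-carbon chain C1, C3, C6, C9, with double bonds at C1-C3 and C6-C9 and a single bond at C3-C6. Two bonds form in each reaction: C1-N8 and C9-O2. No bond breaks outright. C1-C3 and C6-C9 each drop to a single bond, C3-C6 rises to a double bond, and N8-O2 drops to a single bond.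

The one change is the group on C1. In the hydrogen member the diene is plain butadiene, and C1 is a methylene end. In the 2-thienyl member a thiophene ring, attached through the carbon next to its sulfur, takes the place of one hydrogen on C1, and it stands trans to C6 across C1-C3. The group therefore sits directly on a reacting atom, the one that takes the new C1-N8 bond. C9 is a methylene end in both.

Each product is a six-membered ring running N8, C1, C3, C6, C9, O2, with O2 bonded back to N8 and the methyl group still on N8. The hydrogen member's product has no stereocentre; the 2-thienyl member's has one at C1, drawn as a single configuration.

Gaps of 1.0 kcal/mol or less are left uncalled; the barriers are given at B3LYP-D3(BJ)/def2-SVP, in the gas phase, all of them; the two barriers have the same kind of zero: the separated molecules; the geometries come from B3LYP-D3(BJ)/def2-SVP for both kinds of energy, the harmonic frequencies from the same level; a free energy here means 298.15 K and an ideal gas at 1 atm for every molecule; from two separated molecules a barrier in free energy also counts the free motion that is lost when the two move as one at the saddle point, which the electronic energy leaves out. Each member's transition state is the exo one; the endo paths are not compared here.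

In electronic energy the calculation gives 11.6 kcal/mol for the hydrogen member and 13.9 kcal/mol for the 2-thienyl member; the gap is 2.3 kcal/mol, and the lower barrier is the hydrogen member's.

In free energy, the hydrogen member has a barrier of 26.2 kcal/mol and the 2-thienyl member one of 29.7 kcal/mol; between the two lies a gap of 3.5 kcal/mol, the hydrogen member being the lower.

The change from electronic energy to free energy moves the hydrogen member's barrier by +14.6 kcal/mol and the 2-thienyl member's by +15.8 kcal/mol; with its sign, as the 2-thienyl member's barrier less the hydrogen member's, the gap reads +2.3 kcal/mol and then +3.5 kcal/mol: a move of 1.2 kcal/mol.

Taking the counted pairs of the class together, 509 pairs of 516 reactions, the sizes of the moves have these medians: 15.2 kcal/mol for a barrier, 0.4 kcal/mol for a gap; for eight of ten gaps the move is 0.7 kcal/mol or less; where the gap is called in electronic energy, in 357 pairs, the order holds in free energy in 325, turns in none and is too close to call in 32; the count takes in this pair too.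

When a further pair of the class is taken up, the gap in electronic energy stands for the gap in free energy, give or take 0.7 kcal/mol in eight cases of ten; a single barrier is another matter: its median move, 15.2 kcal/mol, is at least twice the gap's, 0.4 kcal/mol; none of these numbers says how accurate the harmonic treatment is.

Here the gap moves by 1.2 kcal/mol, which is beyond the allowance of 0.7 kcal/mol; and the order stands: the lower barrier is the hydrogen member's in electronic energy and in free energy.

How often such an estimate holds was counted on some computed cases of the class; for further cases it may hold less often.

The electronic barriers are better taken from ωB97M-V/def2-TZVP, which on the same geometries gives 21.9 kcal/mol for the hydrogen member and 22.2 kcal/mol for the 2-thienyl member. By those values the two barriers are too close to rank.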